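Reading the drawing comes before anything else. The reactant is `c1cncc([C:2]2=[CH:6][C@H:8]3CC[C@@H:5]2[C:1]3=[O:7])c1`. A pyridyl group sits on C2, and C2 is doubly bonded to C6 and singly bonded to C5. C6 is joined to C8. C5 and C8 are the two bridgeheads: they carry the carbonyl carbon C1, with O7 on it, as a one-atom bridge, and a chain of two methylene groups also links them. Take C1 away and a six-membered ring stays: C2, C6, C8, the two methylene carbons and C5.

On the product side stand carbon monoxide, `[C-:1]#[O+:7]`, and the diene `[CH:8]1=[CH:6][C:2](c2cccnc2)=[CH:5]CC1`, with the pyridyl group still on C2. So C8-C1 and C5-C1 both break. C8-C6 and C2-C5 each rise to a double bond, C6-C2 drops to a single bond, and C1-O7 rises to a triple bond.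

From the structures one would expect the new carbon-oxygen triple bond and the conjugated diene to supply a strong driving force. The forecaster expected a barrier well beneath that of an ordinary retro-cycloaddition. The forecaster reasoned that an orbital-allowed fragmentation should run through one transition state in a single continuous stage with no intermediate. The forecaster expected C8-C1 to stretch ahead of C5-C1 because density developing at C8 would be allylic through C6 to C2, the carbon bearing the pyridyl group. The forecaster reasoned that density at C5 would lack that link to the aryl ring. The forecaster judged that a strongly exothermic step would still need real stretching of both bonds, and that the transition state would sit centrally.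

Now the path, starting from the reactant end. What follows is electronic energy at B3LYP-D3(BJ)/def2-SVP in the gas phase wherever nothing else is named, with each barrier counted from the minimum at the reactant end of the path. The bond orders are of Wiberg's kind, in the IAO basis. The pair to watch is C8-C1 and C5-C1, the two bonds that hold the bridge carbon in place. 25% into the stretch of the path in which the bonds change, the electronic energy at B3LYP-D3(BJ)/def2-SVP in the gas phase stands at 25.0 kcal/mol above the minimum at the reactant end of the path; C8-C1 is 1.94 Å long (bond order 0.63), C5-C1 is 1.76 Å long (0.75).

Where does the transition state lie on this stretch? The transition state comes at 50% of the stretch of the path in which the bonds change. The blind forecast that the transition state would be central holds: judged by how far the bond changes have come, the transition state is central.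

How high is that saddle point? The calculation gives a 34.8 kcal/mol barrier in electronic energy above the minimum at the reactant end of the path at B3LYP-D3(BJ)/def2-SVP in the gas phase. Beside it stands a 38.0 kcal/mol barrier in electronic energy above the minimum at the reactant end of the path at ωB97M-V/def2-TZVP//B3LYP-D3(BJ)/def2-SVP in the gas phase. For the height, the blind forecast of 27.0 kcal/mol for the barrier in electronic energy above the minimum at the reactant end of the path at B3LYP-D3(BJ)/def2-SVP in the gas phase came out 7.8 kcal/mol too low.

Next comes the timing of the two breaking bonds. In the calculation, C8-C1 reaches half of its change at 41% of the stretch of the path in which the bonds change, and C5-C1 reaches half of its change at 48% of that stretch. The blind forecast that C8-C1 would change before C5-C1 along the path has the numbers leaning for it: they put C8-C1 ahead, though not by enough on every measure for a firm call.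

Regarding the overall course, the forecast that the path would run in one stage holds: the path has a single stage.

The remaining place to look is the product end of that stretch, at the same pair of bonds. 96% into the stretch of the path in which the bonds change, the electronic energy at B3LYP-D3(BJ)/def2-SVP in the gas phase stands at 20.1 kcal/mol above the minimum at the reactant end of the path; C8-C1 is 2.65 Å long (bond order 0.05), C5-C1 is 2.57 Å long (0.07).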